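In `C=C1C[N:8](C)[CH2:7]O1>>C=C1C[N@@H+:8](C)[CH-:7]O1`, N8-H7 has to be made and C7-H7 broken. The steps classed with this one are steps that start from one molecule, taken from two public data sets and computed anew; they share one pattern of bonds with it: a hydrogen-nitrogen bond forms and a carbon-hydrogen bond breaks. For the class it counts which bonds change and which of them share an atom, nothing else in the molecule; no member has more than 9 non-hydrogen atoms.

The reactant `C=C1C[N:8](C)[CH2:7]O1` is a neutral molecule built on a five-membered ring of three carbons, one nitrogen and one oxygen. N8 is the ring nitrogen, with three bonds: one to a methyl group, one to a ring methylene carbon and one to C7. C7 is the second ring methylene carbon, standing between N8 and the ring oxygen, and H7 is one of its two hydrogens. The third ring carbon joins that oxygen to the first ring methylene and carries an exocyclic methylene through a carbon-carbon double bond. As drawn, N8 and C7 are uncharged. C7 and N8 are directly bonded, and H7 is the atom shared by the two changing bonds: C7-H7 breaks and N8-H7 forms in the same step, within one molecule. In the product `C=C1C[N@@H+:8](C)[CH-:7]O1`, N8 bears the former H7 as a new fourth substituent, carries a formal positive charge and is drawn with a defined configuration. C7 now has one hydrogen and carries a formal negative charge. The two opposite charges stand on neighbouring atoms of a molecule that is neutral overall.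

The two barriers told here count from the minimum at the reactant end of the path; in this class one molecule passes through the saddle point; all at B3LYP-D3(BJ)/def2-SVP, geometries and harmonic frequencies too, as an ideal gas at 298.15 K and 1 atm. Zero-point energy, thermal enthalpy and entropy all change on the way up; the first two changes, and minus the temperature times the third, make the electronic barrier a free energy of activation. This step's barrier goes from 80.9 kcal/mol in electronic energy to 76.6 kcal/mol in free energy: by -4.3 kcal/mol. By itself the entropy term is -0.7 kcal/mol: on one molecule's way to the saddle point, translation and nearly all rotation stay as they were. The class is counted over 197 steps: their median correction is -3.7 kcal/mol, and four in five of them fall between -4.4 kcal/mol and -3.0 kcal/mol; the step told here lies inside that range. A margin of 0.7 kcal/mol around the electronic barrier less 3.7 kcal/mol took in at least four in five of these steps: keep it for a further step. What the median correction gives here, 77.2 kcal/mol, misses the computed 76.6 kcal/mol by 0.6 kcal/mol: inside the margin.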